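`FC(F)(F)/[CH:6]=[CH:7]/COC/[CH:1]=[CH:3]/[CH:2]=[CH:5]/Cl`

A: As drawn, C5 carries the chlorine, C6 carries the trifluoromethyl group, and C1 and C7 each carry one methylene end of the ether chain. The step reads `FC(F)(F)/[CH:6]=[CH:7]/COC/[CH:1]=[CH:3]/[CH:2]=[CH:5]/Cl>>FC(F)(F)[C@@H:6]1[C@H:7]2COC[C@H:1]2[CH:3]=[CH:2][C@H:5]1Cl`.

B: What kind of step is that?

A: As drawn, from left to right, this step is an intramolecular Diels-Alder reaction.

B: Which bonds change?

A: Two bonds form, C1-C7 and C5-C6. C1-C3, C2-C5 and C7-C6 each drop to a single bond, and C3-C2 rises to a double bond. The product as drawn holds a six-membered carbon ring fused to a five-membered ring that contains the oxygen.

B: Before any numbers, what would one expect from these structures?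

A: The forecaster reasoned that the trifluoromethyl group and the chlorine would both withdraw electron density, and it concluded that the two partners would match weakly. The forecaster judged that the barrier should stay in the ordinary range for a tethered ring closure. It expected the short ether chain to exact some cost in reaching both termini at once.

B: And which new bond would come first?

A: The forecaster argued that the ether chain would hold C1 and C7 close, so C1-C7 should form before C5-C6. It reasoned that the chlorine on C5 and the trifluoromethyl group on C6 would repel each other. It expected one stage, with a single transition state near the middle of the path.

B: Then follow the path.

A: Here the level is B3LYP-D3(BJ)/def2-SVP in the gas phase, energies are told in electronic energy and a barrier is measured from the minimum at the reactant end of the path, save where something else is named. By bond order is meant the Wiberg bond order in the IAO basis. Take C1-C7 and C5-C6. 24% into the stretch of the path in which the bonds change, the electronic energy at B3LYP-D3(BJ)/def2-SVP in the gas phase stands at 15.6 kcal/mol above the minimum at the reactant end of the path; C1-C7 is 2.40 Å long (bond order 0.14), C5-C6 is 2.58 Å long (0.12).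

B: Where does the transition state lie?

A: 45% of the stretch of the path in which the bonds change lies before the transition state. The blind forecast that the transition state would be central does not hold: early or late is judged here by the bond orders: on average the two forming bonds have come 35% of their way at the transition state (early under 40%, late over 60%), which makes it early; the place on the way, in per cent of the stretch, is a second measure.

B: How high is the barrier?

A: The calculation arrives at a barrier that comes to 24.4 kcal/mol in electronic energy above the minimum at the reactant end of the path at ωB97M-V/def2-TZVP//B3LYP-D3(BJ)/def2-SVP in the gas phase. Beside it stands a barrier that comes to 19.6 kcal/mol in electronic energy above the minimum at the reactant end of the path at B3LYP-D3(BJ)/def2-SVP in the gas phase. The blind forecast of 24.0 kcal/mol for the barrier in electronic energy above the minimum at the reactant end of the path at B3LYP-D3(BJ)/def2-SVP in the gas phase was 4.4 kcal/mol too high.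

B: Do the two bonds change together or one after the other?

A: C1-C7 reaches half of its change at 52% of the stretch of the path in which the bonds change. C5-C6 reaches half of its change at 56% of that stretch. The blind forecast that C1-C7 would change before C5-C6 along the path stays open: the calculation does not settle it.

B: What of the shape of the path?

A: The forecast that the path would run in one stage holds: the path runs in one stage.

B: And C1-C7 and C5-C6 further along the stretch?

A: 98% into the stretch of the path in which the bonds change, the electronic energy at B3LYP-D3(BJ)/def2-SVP in the gas phase stands at 18.1 kcal/mol below the minimum at the reactant end of the path; C1-C7 is 1.60 Å long (bond order 0.94), C5-C6 is 1.73 Å long (0.91). At 98% of that stretch the path is not yet at its end: the energy there lies 19.6 kcal/mol above the minimum at the product end of the path. The step has a reaction energy that comes to -37.7 kcal/mol in electronic energy between the minima at the two ends of the path at B3LYP-D3(BJ)/def2-SVP in the gas phase.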